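Student: Where along its path does this ring closure reach its top, and how high is that top?

Let us begin with what the drawing shows. The reactant is `C[C:5](C)=[CH:2]C[C:9]#[C:7]N`. C5 is the alkene carbon that carries two methyl groups, and C2 is its partner in the double bond, bearing one hydrogen. A single methylene group links C2 to C9, the inner carbon of the triple bond. C7 is the outer alkyne carbon, and the amino group sits on it. The product is `C[C:5]1(C)[C:7](N)=[C:9]2C[CH:2]21`. Two new bonds appear in it: C5-C7 forms and C2-C9 forms. C5, C7, C9 and C2 then make a ring of four atoms, and C2, the methylene carbon and C9 make a ring of three fused to it. The drawn double bond C5-C2 drops to a single bond, and the triple bond C7-C9 is drawn as a double bond in the product.

What would one expect from these structures alone? The forecaster reasoned that a thermal joining of an alkene and an alkyne into a four-membered ring could not run evenly. It expected one bond to go while the other waited, so that the path would run in two stages. The forecaster thought that closing C2-C9 directly would be an awkward closure onto the alkyne. It reasoned that C5-C7 would close through the tether on a more comfortable trajectory, and that the nitrogen on C7 could take up electron demand. C5-C7 was therefore expected to change before C2-C9. The forecaster judged that the fused small rings of the product should leave little energy to be released, and it concluded that the transition state should come late. It expected a barrier above typical pericyclic values.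

Now we follow the path itself. Two conventions come beforehand. For the energies, barriers are counted from the minimum at the reactant end of the path; unless something else is named they are given in electronic energy, in the gas phase, at B3LYP-D3(BJ)/def2-SVP. For the bonds, the bond orders are of Wiberg's kind, in the IAO basis and the charges are IAO charges.

Look at the top of the path and at the two gaps that must close there. The calculation gives the following for the molecule: 21% into the stretch of the path in which the bonds change, the electronic energy at B3LYP-D3(BJ)/def2-SVP in the gas phase stands at 57.6 kcal/mol above the minimum at the reactant end of the path; C5-C7 is 2.02 Å long (bond order 0.38), C2-C9 is 2.15 Å long (0.15). On the two bonds there, C5-C7 is further along than C2-C9 at the transition state. The climb comes out in the calculation as a barrier of 57.6 kcal/mol in electronic energy above the minimum at the reactant end of the path at B3LYP-D3(BJ)/def2-SVP in the gas phase. With the second functional on the same geometries the calculation gives a barrier of 56.3 kcal/mol in electronic energy above the minimum at the reactant end of the path at ωB97M-V/def2-TZVP//B3LYP-D3(BJ)/def2-SVP in the gas phase. On the height: the blind forecast of 38.0 kcal/mol for the barrier in electronic energy above the minimum at the reactant end of the path at B3LYP-D3(BJ)/def2-SVP in the gas phase came out 19.6 kcal/mol too low.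

On the place of the top: the blind forecast that the transition state would be late does not hold: judged by how far the bond changes have come, the transition state is early.

Next, look at the product end of the stretch, and again at the two new bonds of the four-membered ring. According to the calculation, 99% into the stretch of the path in which the bonds change, the electronic energy at B3LYP-D3(BJ)/def2-SVP in the gas phase stands at 33.0 kcal/mol above the minimum at the reactant end of the path; C5-C7 is 1.51 Å long (bond order 0.97), C2-C9 is 1.80 Å long (0.65).

On the course of the path: the blind forecast that the path would run in two stages does not hold: the path has a single stage. On the sequence of the two bonds: the forecast that C5-C7 would change before C2-C9 along the path stays open: the calculation does not settle it.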